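The forecaster's first thought on seeing `C#C[C@@H:1]1[NH:5][C@@H:8]1C` and `[CH+]=C=[C-:1][NH:5][CH2:8]C` side by side was that a three-membered ring would open while a hydrogen shifts across the opening bond. Let us put the atoms on the board ourselves. In the reactant C1, N5 and C8 make up the ring; C1 carries H1 and the ethynyl group, and C8 carries a methyl group. In the product the ring is gone: C8-C1 breaks, C1-H1 breaks, and C8-H1 forms. C1 is drawn with a formal negative charge next to N5, and the terminal carbon of the three-carbon chain is drawn with a formal positive charge. The reacting atoms C1, H1 and C8 form a ring of three atoms at the saddle point.

Now the reasoning from the structures alone. The forecaster reasoned that a product drawn with separated charges should be costly despite the opened ring. It thought that only the ethynyl group could spread that charge, and it thought that the lone pair on nitrogen would help at C1. The forecaster concluded that the barrier would have to exceed the cost of the product and should therefore be very high. The forecaster argued that so drastic a change toward so costly a product should give a late transition state. For the geometry, the forecaster pictured a bridging hydrogen between the two carbons, and it expected both of its bonds to be stretched beyond a normal bond from carbon to hydrogen. It reasoned that in a late structure the breaking bond should be the longer of the two, and it guessed the two lengths accordingly.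

What do we find when we look at the three pictures? We begin with geometry. The reactant has C1-H1 measuring 1.09 Å in the reactant as the data set optimised it and C8-C1 measuring 1.51 Å. At the saddle point the calculation gives lengths of 1.25 Å for C8-H1 and 1.42 Å for C1-H1 and 1.91 Å for C8-C1 at the transition state. On the two bonds to the bridging hydrogen: C1-H1 at the transition state, 1.42 Å, is longer than C8-H1, 1.25 Å. For reference, the calculation gives C8-H1 measuring 1.10 Å in the product as the data set optimised it.

Lengths are one measure; we also want to ask how far each bond has changed. A word on terms: by bond order is meant the Wiberg bond order in the IAO basis, by charge the IAO charge, at B3LYP-D3(BJ)/def2-SVP on the data set's geometries. The calculation gives C8-H1 with a bond order of 0.54 at the transition state, C1-H1 with a bond order of 0.36 and C8-C1 with a bond order of 0.41. As shares of the whole change, C8-H1 stands at 58% of its change in bond order, and C1-H1 stands at 61% of its change in bond order. For the ring bond, C8-C1 stands at 58% of its change in bond order. On the two bonds to H1: C1-H1 and C8-H1 are about equally far along at the transition state. Over all of them, the three forming and breaking bonds have made 59% of their change in bond order on average at the transition state. The bond from nitrogen to C1 is drawn single on both sides, and the calculation gives N5-C1 with a bond order of 1.01. What does the migrating hydrogen carry? The calculation gives 0.16 e on H1 in the reactant as the data set optimised it and then 0.20 e on H1 at the transition state.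

Now we need energies, and first the convention: barriers are counted from the reactant as the data set optimised it; unless something else is named they are given in electronic energy with zero-point energy, in the gas phase, at B97-D3/def2-mSVP. The energies at B97-D3/def2-mSVP are those of the data set of Grambow, Pattanaik and Green; the set checked that the motion of the imaginary mode fits the bonds that change and reports no path followed down from the saddle point; bond orders, charges and any energy named at B3LYP-D3(BJ)/def2-SVP are ours, on the data set's geometries. For the forward step the calculation gives a barrier of 67.3 kcal/mol in electronic energy with zero-point energy at B97-D3/def2-mSVP in the gas phase (above the reactant as the data set optimised it). Between the two sides it gives a reaction energy of 13.3 kcal/mol in electronic energy with zero-point energy at B97-D3/def2-mSVP in the gas phase (between the two sides as the data set optimised them). For the way back it gives a reverse barrier of 54.0 kcal/mol in electronic energy with zero-point energy at B97-D3/def2-mSVP in the gas phase (above the product as the data set optimised it).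

We can go through the guesses one at a time. On the height: the blind forecast of 62.0 kcal/mol for the barrier in electronic energy with zero-point energy at B97-D3/def2-mSVP in the gas phase (above the reactant as the data set optimised it) came out 5.3 kcal/mol too low. On the look of the saddle point: the blind forecast that the transition state would be late does not hold: this is a central transition state. On the forming bond to hydrogen: the blind forecast of 1.32 Å for C8-H1 at the transition state came out 0.07 Å too long, which counts as a hit. On the breaking bond to hydrogen: the forecast of 1.42 Å for C1-H1 came out exactly right, which counts as a hit.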